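`C[CH:7]=[C:1]=O.COC[CH:8]=[O:2]`

How high is the barrier on the way to this four-membered ring, and what does the top of the climb look like?

Faced with these two structures, the forecaster thought of a formal cycloaddition of a ketene with an aldehyde. It reasoned that the step would be concerted and strongly asynchronous. It pictured the aldehyde oxygen O2 attacking the central ketene carbon C1, with C7-C8 closing subsequently. The forecaster judged that the methyl group on C7 and the methoxymethyl group on C8 would shape this picture only modestly. With no catalyst and no solvent, the barrier from the complex should stay in the range usual for uncatalysed additions of this type, and the forecaster guessed a single figure within it. The forecaster guessed a length for each new bond at the transition state, with C1-O2 expected to be well advanced and C7-C8 expected to trail it. It reasoned that one bond would be largely made and that the other would be only beginning. The ketene should bend noticeably toward its product shape, and the forecaster concluded that the transition state would be central, midway between reactants and product overall.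

Now let us turn to the calculation, beginning with the names it uses. Partner A is `C[CH:7]=[C:1]=O`, which bears C1 and C7, and partner B is `COC[CH:8]=[O:2]`, which bears O2 and C8. In partner A, C7 is bonded to C1, and in partner B, C8 is bonded to O2, so the new bonds C7-C8 and C1-O2 close a ring. The path runs in one stage, and its saddle point carries a single imaginary frequency of 409i cm-1. Look at how that motion is shared out. C7-C8 makes up 26% of the stretching of the two forming bonds in the imaginary mode, and C1-O2 makes up 74% of the stretching of the two forming bonds in the imaginary mode.

How long are the forming bonds at the top? Start with the carbon-carbon bond. The finished ring has C7-C8 measuring 1.55 Å at the product end of the path. The computed saddle point has C7-C8 measuring 2.39 Å at the transition state. The forecast of 2.30 Å for C7-C8 came out 0.09 Å too short, which counts as a hit.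

Now take the carbon-oxygen bond in the same way. The ring carries C1-O2 measuring 1.37 Å at the product end of the path, and the optimised saddle point carries C1-O2 measuring 1.73 Å at the transition state. The forecast of 1.70 Å for C1-O2 came out 0.03 Å too short, which counts as a hit.

Lengths are one yardstick, and for a second one we need a convention: the bond orders are of Wiberg's kind, in the IAO basis and the charges are IAO charges, at B3LYP-D3(BJ)/def2-SVP. At the saddle point, the bond order of C1-O2 at the transition state, 0.49, is larger than that of C7-C8, 0.30. The two bonds that the partners brought with them stand at a C7-C1 bond order of 1.37 at the transition state and a C8-O2 bond order of 1.43. Measured along the whole path, C7-C8 has made 31% of its change in bond order, and C1-O2 has made 46% of its change in bond order. The two forming bonds have made 38% of their change in bond order on average, and the same structure has a synchronicity of 0.80 at the transition state. As for the place of the saddle point on the path, the blind forecast that the transition state would be central does not hold: the transition state is early.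

Energies come next, and they need their own convention. Barriers are counted from the complex of the two partners; unless something else is named they are given in enthalpy, in the gas phase, at ωB97M-V/def2-TZVP//B3LYP-D3(BJ)/def2-SVP. What about the frontier orbitals of the two partners? The calculation has the HOMO of partner A at -6.2 eV at B3LYP-D3(BJ)/def2-SVP and the LUMO of partner A at -1.0 eV at B3LYP-D3(BJ)/def2-SVP. For the other molecule it has the HOMO of partner B at -6.9 eV at B3LYP-D3(BJ)/def2-SVP and the LUMO of partner B at -1.1 eV at B3LYP-D3(BJ)/def2-SVP. Pairing them across the two molecules, the gap from the HOMO of partner A to the LUMO of partner B at B3LYP-D3(BJ)/def2-SVP, 5.2 eV, is smaller than the gap from the HOMO of partner B to the LUMO of partner A at B3LYP-D3(BJ)/def2-SVP, 5.9 eV.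

Does charge pass between the partners on the way up? Partner B has given up 0.04 e of charge at the transition state, and partner A has taken up 0.04 e of charge at the transition state. Atom by atom, the path begins with C7 with a charge of -0.36 e at the reactant end of the path, and the saddle point has C7 with a charge of -0.30 e at the transition state. Its partner in the new carbon-carbon bond starts as C8 with a charge of 0.25 e at the reactant end of the path and arrives as C8 with a charge of 0.21 e at the transition state.

Across the whole path, the calculation arrives at a reaction energy in enthalpy between the minima at the two ends of the path at ωB97M-V/def2-TZVP//B3LYP-D3(BJ)/def2-SVP in the gas phase that comes to -29.0 kcal/mol. What is the climb made of? It can be split into a price for reshaping each partner and the contact between the two. The electronic distortion energy of partner A at B3LYP-D3(BJ)/def2-SVP in the gas phase, 21.4 kcal/mol, is larger than that of partner B, 5.8 kcal/mol. The 21.4 kcal/mol of electronic energy to distort partner A, the 5.8 kcal/mol of electronic energy to distort partner B and the electronic interaction energy of -9.1 kcal/mol between them add up to the barrier of 18.1 kcal/mol in electronic energy above the separated molecules at B3LYP-D3(BJ)/def2-SVP in the gas phase.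

That leaves the number you asked for. The calculation comes to a barrier in enthalpy above the complex of the two partners at ωB97M-V/def2-TZVP//B3LYP-D3(BJ)/def2-SVP in the gas phase that comes to 24.9 kcal/mol. The blind forecast of 27.0 kcal/mol for the barrier in enthalpy above the complex of the two partners at ωB97M-V/def2-TZVP//B3LYP-D3(BJ)/def2-SVP in the gas phase came out 2.1 kcal/mol too high.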